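`CC[N:3]=[N+:4]=[N-:5].COC(=O)OC[C:1]#[CH:6]`

Which bonds have to be made and broken at N3, N5, C1 and C6 in `CC[N:3]=[N+:4]=[N-:5].COC(=O)OC[C:1]#[CH:6]>>CC[n:3]1[n:4][n:5][cH:6][c:1]1COC(=O)OC`?

As drawn, from left to right, this step is a 1,3-dipolar cycloaddition of an azide to an alkyne.

Start with the new bonds: N3-C1 forms, and N5-C6 forms. Each of them joins a nitrogen of one molecule to a carbon of the other. What is gone on the product side is the triple bond of the alkyne.

Now the molecules. The left side has two of them. The first, `CC[N:3]=[N+:4]=[N-:5]`, is ethyl azide, a chain of three nitrogen atoms, N3, N4 and N5, drawn with a formal plus charge on N4 and a formal minus charge on N5. The ethyl group sits on N3, at one end of the chain, and N5 is the bare end. The second, `[CH:6]#[C:1]COC(=O)OC`, is methyl propargyl carbonate, a terminal alkyne. Its end carbon C6 carries a hydrogen atom, and C1 carries the methylene group of the carbonate arm.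

The right side has one molecule, `CC[n:3]1[n:4][n:5][cH:6][c:1]1COC(=O)OC`, a triazole with a five-membered ring and no formal charges. Its ring runs N3, N4, N5, C6, C1. The pairing as drawn puts the ethyl-bearing nitrogen on the carbon with the carbonate arm, and the bare nitrogen end on the carbon with the hydrogen atom.

The two reaction energies told here are taken between the separate, relaxed molecules of the two sides, as the product side's energy less the reactant side's; the class is one in which two molecules become one; a single level serves throughout, B3LYP-D3(BJ)/def2-SVP in the gas phase, for geometries and harmonic frequencies too; free energies are for ideal gases at 298.15 K, each species at 1 atm.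

This step's reaction energy is -79.4 kcal/mol in electronic energy and -59.6 kcal/mol in free energy: a correction of +19.8 kcal/mol.

By itself the entropy term is +15.8 kcal/mol: of two molecules' translation and rotation only one molecule's is left in the product; zero-point energy and thermal enthalpy make up the other +4.0 kcal/mol of the correction.

Taking every class together, over 22,021 computed steps in which two molecules become one, none larger than 28 non-hydrogen atoms, the corrections centre on a median of +18.1 kcal/mol, with four in five between +16.1 kcal/mol and +19.7 kcal/mol; for a similar step of a class not counted here: add 18.1 kcal/mol to its electronic reaction energy; margin 2.0 kcal/mol. That count is mostly of cycloadditions, though, and a whole class of any kind can lie outside its margin, often at about 15 kcal/mol.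

The 427 steps counted for this class have their median correction at +18.3 kcal/mol, and four in five of the corrections lie between +16.9 kcal/mol and +19.8 kcal/mol; this step lies at the upper end of that range.

On a further step of the class the estimate of the reaction energy in free energy is its electronic reaction energy plus 18.3 kcal/mol, give or take 1.5 kcal/mol, as far as that range reaches from the median; such a margin covers the correction alone and says nothing of how accurate either reaction energy is.

The coarser rule, worked on this step, gives -61.3 kcal/mol where the calculation has -59.6 kcal/mol: 1.7 kcal/mol apart, inside the coarser rule's margin of 2.0 kcal/mol.

By the class's rule the estimate is -79.4 kcal/mol plus 18.3 kcal/mol, or -61.1 kcal/mol: a gap of 1.5 kcal/mol to the computed -59.6 kcal/mol, inside that rule's margin of 1.5 kcal/mol; here the class's rule comes nearer.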